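Which bonds have to be made and which broken, atom by atom, in `O=[N+]([O-])c1cccc([C:6]#[N+:9][O-:7])c1.C1[CH:5]=[CH:8]1>>O=[N+]([O-])c1cccc([C:6]2=[N:9][O:7][C@H:8]3C[C@@H:5]23)c1`? As drawn, from left to right, this step is a 1,3-dipolar cycloaddition of a nitrile oxide to an alkene. Two bonds form: C6-C5 and O7-C8. C6-N9 is drawn as a triple bond on the left and as a double bond in the product, and C5-C8 drops to a single bond. What are the two molecules? The first is a benzene ring with a nitro group and, meta to it, the nitrile oxide unit: C6 is bonded to the ring, N9 stands next to C6, and O7 ends the chain. N9 carries a formal positive charge and O7 a formal negative one, and in the product both atoms are drawn neutral. The second is cyclopropene, a three-membered ring in which C5 and C8 are the double-bonded pair and a methylene carbon completes the ring. What sits on the reacting carbons? C6 bears the aromatic ring, and C5 and C8 each bear one hydrogen and the methylene carbon. In the product, a new five-membered ring runs through C6, N9, O7, C8 and C5. It shares the C5-C8 bond with the three-membered ring, and C5 and C8 are drawn as stereocentres.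

Barriers are told in electronic energy, at B3LYP-D3(BJ)/def2-SVP; as its zero a barrier has the separated molecules; no structure was relaxed in a solvent model: each such model acts on the gas-phase geometries as they are. This step's barrier stands at 4.9 kcal/mol in the gas phase and at 6.2 kcal/mol in a conductor-like polarizable continuum model of acetonitrile: the change of medium shifts the barrier by +1.3 kcal/mol. With 1,540 steps of this class counted, this change of medium moves the barrier by +1.6 kcal/mol in the median; +0.8 kcal/mol to +3.0 kcal/mol covers eight of ten steps; this step is one of the counted; it lies within that span. If a further step of this class is in question, the class's rule gives that step's barrier in the conductor-like model of acetonitrile as the one in the gas phase plus 1.6 kcal/mol, the margin being 1.4 kcal/mol, the span's greatest distance from the median; the margin tells how well the one medium's barrier can stand in for the other's, nothing on the continuum model's accuracy; at 1.4 kcal/mol the margin is over half of the median's 1.6 kcal/mol: the rule says which way the barrier shifts rather than how far. With this step's own numbers the rule reads 4.9 kcal/mol plus 1.6 kcal/mol, or 6.5 kcal/mol, and the calculation in the conductor-like model of acetonitrile has 6.2 kcal/mol, so that 0.3 kcal/mol lies between the two, inside the margin; had nothing been added, 1.3 kcal/mol would lie between the two.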